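`[CH2:7]1[CH:2]([c:8]2cc(cc(=O)n2O)C)[CH2:3][CH2:4][N:1]([C:5](=[O:6])C(C)C)[CH2:9]1`

An isobutyryl group sits on N1 through its carbonyl carbon C5, and a hydroxypyridone ring sits on C2 through C8. That second ring carries a methyl group, a ring carbonyl, and a hydroxyl on its ring nitrogen, next to C8. Both groups appear in the drawing: `[CH2:7]1[CH:2]([c:8]2cc(cc(=O)n2O)C)[CH2:3][CH2:4][N:1]([C:5](=[O:6])C(C)C)[CH2:9]1`. The moving part is the saturated ring C3-C4-N1-C9-C7-C2, in which N1 stands opposite C2. The motion is a piperidine ring leaving its chair. The chair is the one in which C8 on C2 is equatorial. The neural network potential OrbMol v2 produced energies and structures.

The forecaster started from the all-carbon ring, where leaving the chair meant crossing a half-chair-like region of near-eclipsed torsions on the way to a twist-boat. Here, the forecaster reasoned, N1 stood nearly planar with its lone pair delocalised into the C5-O6 carbonyl, so the torsions around it began flatter and carried less eclipsing penalty, which pointed to a lower barrier and a lower end state. Against that saving, the forecaster weighed the slight pyramidalisation of N1 or twist of the amide that the ring motion demanded. The isobutyryl group was judged to change little, as its carbonyl stayed roughly in the local plane. The forecaster kept the C8 substituent pseudo-equatorial throughout, with the ring free to choose a twist that avoided a flagpole position at C2. The hydroxyl was taken to stay bonded internally to the pyridone carbonyl, which left O6 out of its reach and offered no new stabilising contact in the end form. Rotation about C2-C8 was allowed a small extra cost at most.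

The two minima are a chair and a boat-like form. The scale is gas-phase electronic energy, from the starting form, unless said otherwise. The path passes through a saddle point 7.7 kcal/mol above the start in electronic energy and costs 7.7 kcal/mol as the free energy of activation at 298 K (low modes after Grimme). The path began from a single initial conformer. The step ends 3.7 kcal/mol above its start in electronic energy. In free energy at 298 K the end lies at 3.7 kcal/mol against the start. The profile also gives 4.0 kcal/mol in electronic energy for the reverse step. The opposite chair lies beyond this step and was not calculated. At the saddle point the total of the bond angles around N1 comes to 360°; it is about 360° in the chair and about 360° in the boat-like form. The twist about N1-C5 (zero when flat) measures about 0° at the saddle. The potential imitates ωB97M-V in def2-TZVPD. For the barrier in electronic energy the forecast stood at 10.0 kcal/mol, 2.3 kcal/mol too high. For the end minus the start in electronic energy the forecast came to 4.6 kcal/mol, 0.9 kcal/mol too high.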